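`COC(OC)[C:10](=[C:3]=[O:5])[C:8](C)=[O:7].C[C:2]#[CH:6]>>COC(OC)[c:10]1[c:3](=[O:5])[cH:6][c:2](C)[o:7][c:8]1C`

`C[C:8](=[O:7])[C:10](c1ccccn1)=[C:3]=[O:5].C[C:2]#[CH:6]>>C[c:8]1[o:7][c:2](C)[cH:6][c:3](=[O:5])[c:10]1-c1ccccn1`

The pair shown is made of two reactions of a single class: from left to right as drawn, a [4+2] cycloaddition of an alpha-oxoketene with an alkyne to a 4H-pyran-4-one each time.

The single change between the two structures is the group on C10: the dimethoxymethyl member carries a dimethoxymethyl group there, the 2-pyridyl member a 2-pyridyl group. On the left-hand side of each reaction stand two molecules. One is the alpha-oxoketene, in which C10 is doubly bonded to the ketene carbon C3, itself doubly bonded to O5, and singly bonded to C8, the carbonyl carbon of an acetyl group with the oxygen O7. The other is propyne, with the triple bond C2-C6, a methyl group on C2 and a hydrogen on C6. On the right-hand side stands one molecule, built on a six-membered ring of O7, C2, C6, C3, C10 and C8, with O5 as the carbonyl oxygen on C3. Two bonds form in both members: O7-C2 and C3-C6. O7-C8 drops to a single bond, C10-C3 drops to a single bond, C8-C10 rises to a double bond, and the triple bond C2-C6 becomes a double bond. The varied group is bonded to C10 on both sides. C10 is thus itself an atom whose bonds change, and it stands next to C3, one end of the new bond C3-C6. The new bond O7-C2 is further off, with C8 and O7 between it and C10. On the right-hand side, the group sits on the ring atom between C3 and C8.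

Both reaction energies are defined alike: the difference between the separate, relaxed molecules of the two sides, with the left-hand side subtracted; structures are not part of the comparison: reactants and products are the gas-phase ones in both media; the level B3LYP-D3(BJ)/def2-SVP and electronic energy are common to the four reaction energies; a difference of 1.0 kcal/mol or less is too close to call; above that, the lower reaction energy is the more negative or less positive one.

In the gas phase, -65.2 kcal/mol is computed as the reaction energy of the dimethoxymethyl member, -62.1 kcal/mol as that of the 2-pyridyl member; the difference comes to 3.1 kcal/mol, and the lower value belongs to the dimethoxymethyl member.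

In a conductor-like polarizable continuum model of acetonitrile the dimethoxymethyl member shows a reaction energy of -64.2 kcal/mol, the 2-pyridyl member one of -61.4 kcal/mol; the difference comes to 2.8 kcal/mol, and the lower value belongs to the dimethoxymethyl member.

Subtracting the dimethoxymethyl member's reaction energy from the 2-pyridyl member's gives the energy of a formal exchange: the 2-pyridyl member's reaction forwards, the dimethoxymethyl member's backwards.

Between the gas phase and the conductor-like model of acetonitrile the shifts in reaction energy are +1.0 kcal/mol for the dimethoxymethyl member, +0.7 kcal/mol for the 2-pyridyl member; with its sign, the difference is +3.1 kcal/mol before and +2.8 kcal/mol after the change, 0.3 kcal/mol apart.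

Within the class (333 counted pairs from 229 reactions), the median sizes are 0.9 kcal/mol for the shift of a reaction energy and 0.4 kcal/mol for the change of a difference; in eight pairs out of ten the change stays at 1.1 kcal/mol or less; a lower member can be named in the gas phase in 217 pairs: in the conductor-like model of acetonitrile the same member is lower in 196, the other in 1, and the call is too close in 20; this pair is part of that count.

Looking ahead to the next pair of this class, no correction is applied: the difference in the gas phase is taken over in the conductor-like model of acetonitrile, and eight times out of ten that misses by 1.1 kcal/mol or less; of the 217 ranked pairs the ranking survives in 196; for a single reaction energy the median shift is 0.9 kcal/mol, two times the difference's 0.4 kcal/mol or more; agreement between the two settings is counted; the accuracy of the continuum model is a separate matter.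

This pair's own difference changes by 0.3 kcal/mol between the two settings, within the rule's 1.1 kcal/mol; in the gas phase as in the conductor-like model of acetonitrile, the lower reaction energy belongs to the dimethoxymethyl member.

How often such an estimate holds was counted on some computed cases of the class; for further cases it may hold less often.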